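`C/C(c1ccccn1)=[C:2]1\[CH2:6][C:4](=O)[O:1]1>>CC(c1ccccn1)=[C:2]=[CH2:6].O=[C:4]=[O:1]`

`CCC/C(C)=[C:2]1/[CH2:6][C:4](=O)[O:1]1>>CCCC(C)=[C:2]=[CH2:6].O=[C:4]=[O:1]`

Each of the two reactions drawn here, read from left to right, is a loss of carbon dioxide from a 4-alkylidene beta-lactone to an allene.

The one change between the two structures lies on the exocyclic alkene carbon: the 2-pyridyl member carries a pyridine ring there, joined through the ring carbon next to the ring nitrogen, and the propyl member carries an unbranched chain of three carbons. Everything else in the two reactants is the same. Each reactant is built on a four-membered lactone ring. Its atoms are O1, C2, C6 and C4. C4 is the carbonyl carbon, bonded to O1 and to the methylene carbon C6, and C2 joins O1 to C6 and bears the exocyclic double bond. The other end of that double bond is a carbon that also holds a methyl group. The changed group stands on this unlabelled carbon, next to C2. In both reactions C6-C4 and O1-C2 break, and no bond forms between atoms that were apart. C6-C2 rises to a double bond, and C4-O1 rises to a double bond. C4 departs with both of its oxygens as carbon dioxide. The other product is an allene with a methylene end at C6 and, at its opposite end, the methyl group and the changed group.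

The geometries come from B3LYP-D3(BJ)/def2-SVP for both kinds of energy, the harmonic frequencies from the same level; which barrier is the lower is said only for gaps over 1.0 kcal/mol; either member's barrier starts from the reactant at its lowest located minimum; all barriers here come from one level, B3LYP-D3(BJ)/def2-SVP, in the gas phase; the free energies are for 298.15 K, each molecule taken as an ideal gas at 1 atm.

In electronic energy, the 2-pyridyl member has a barrier of 47.8 kcal/mol and the propyl member one of 44.4 kcal/mol; the gap is 3.4 kcal/mol, and the lower barrier is the propyl member's.

In free energy one finds a barrier of 43.8 kcal/mol for the 2-pyridyl member and of 41.4 kcal/mol for the propyl member: the two lie 2.4 kcal/mol apart, and the propyl member has the lower barrier.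

Between electronic energy and free energy the two barriers move by -4.0 kcal/mol (the 2-pyridyl member) and -3.0 kcal/mol (the propyl member); the gap between the two, counted as the propyl member's barrier less the 2-pyridyl member's, changes from -3.4 kcal/mol to -2.4 kcal/mol, by 1.0 kcal/mol.

Taking the counted pairs of the class together, 48 pairs of 48 reactions, the same change of the kind of energy moves a barrier by 4.0 kcal/mol in the median and a pair's gap by 0.6 kcal/mol, sizes without sign; eight of ten gaps move by 0.8 kcal/mol or less; among the 35 pairs with a called gap in electronic energy the order is the same in free energy for 31, the other way round for none and too close to call for 4; this pair is among those counted.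

With a further pair of the class in view, the estimate of the gap in free energy is the gap in electronic energy, to within 0.8 kcal/mol in eight cases of ten; against a gap's 0.6 kcal/mol, a barrier's own median move is 4.0 kcal/mol: twice as much or more; these numbers are on the change of the kind of energy alone, not on how true the harmonic treatment is.

With 1.0 kcal/mol, the move of this pair's gap lies beyond the allowance of 0.8 kcal/mol; the pair's order holds: the propyl member has the lower barrier in electronic energy and in free energy.

How often such an estimate holds was counted on some computed cases of the class; for further cases it may hold less often.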